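`Cl/[CH:1]=[CH:7]/[CH:4]=[CH:6]/COC/[CH:5]=[CH:3]/Cl`

A chlorine sits on C1, at one end of the chain of four carbons C1, C7, C4, C6, and a second chlorine sits on C3, at the end of the pair C5, C3. The other end of the four-carbon chain, C6, and the inner carbon of the pair, C5, each carry a methylene group, and these two methylene groups share one oxygen between them. Every reacting carbon bears one hydrogen. The step runs `Cl/[CH:1]=[CH:7]/[CH:4]=[CH:6]/COC/[CH:5]=[CH:3]/Cl>>Cl[C@H:1]1[CH:7]=[CH:4][C@H:6]2COC[C@@H:5]2[C@H:3]1Cl`.

The step drawn here, read from left to right, is an intramolecular Diels-Alder reaction.

Which bonds change? Two bonds form, C1-C3 and C6-C5. In the same step C7-C4 rises to a double bond, while C1-C7, C4-C6 and C3-C5 each drop to a single bond. The drawn product has a six-membered carbon ring through C1, C7, C4, C6, C5 and C3, and a five-membered ring through C6, C5, the two methylene carbons and the oxygen. The two rings share C6-C5.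

On which structures do the energies rest? The saddle point and the minima on both sides were optimised at B3LYP-D3(BJ)/def2-SVP, and the saddle point has a trans ring fusion. Every other level here is a single point on those structures.

How far does each of those other levels shift the barrier to this ring closure? What follows is electronic energy at B3LYP-D3(BJ)/def2-SVP in the gas phase, with each barrier counted from the reactant at its lowest located minimum, wherever nothing else is named. Taking the levels in turn, with B3LYP-D3(BJ)/def2-SVP as the reference, M06-2X/def2-TZVP//B3LYP-D3(BJ)/def2-SVP gives a barrier, counted from the reactant at its lowest located minimum, that is 4.4 kcal/mol higher, in electronic energy in the gas phase. Next in turn, with B3LYP-D3(BJ)/def2-SVP as the reference, ωB97M-V/def2-TZVP//B3LYP-D3(BJ)/def2-SVP gives a barrier, counted from the reactant at its lowest located minimum, that is 4.1 kcal/mol higher, in electronic energy in the gas phase. For the third level, with B3LYP-D3(BJ)/def2-SVP as the reference, ωB97X-D/def2-SVP//B3LYP-D3(BJ)/def2-SVP gives a barrier, counted from the reactant at its lowest located minimum, that is 4.4 kcal/mol higher, in electronic energy in the gas phase.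

And the barriers themselves, in the same order behind the reference? In the calculation, one set of structures, the saddle point and the minima on both sides as optimised at B3LYP-D3(BJ)/def2-SVP, gives a barrier in electronic energy above the reactant at its lowest located minimum in the gas phase of 25.2 kcal/mol at B3LYP-D3(BJ)/def2-SVP, 29.6 kcal/mol at M06-2X/def2-TZVP, 29.3 kcal/mol at ωB97M-V/def2-TZVP and 29.6 kcal/mol at ωB97X-D/def2-SVP.

What does the whole step come to, from the open chain to the two fused rings? The calculation puts it at a -32.6 kcal/mol reaction energy at B3LYP-D3(BJ)/def2-SVP in the gas phase, in electronic energy, between the reactant and the product, each at its lowest located minimum. The next level in the same order gives a -32.2 kcal/mol reaction energy at M06-2X/def2-TZVP//B3LYP-D3(BJ)/def2-SVP in the gas phase, in electronic energy, between the reactant and the product, each at its lowest located minimum. After it comes a -36.4 kcal/mol reaction energy at ωB97M-V/def2-TZVP//B3LYP-D3(BJ)/def2-SVP in the gas phase, in electronic energy, between the reactant and the product, each at its lowest located minimum. The last in the order is a -39.1 kcal/mol reaction energy at ωB97X-D/def2-SVP//B3LYP-D3(BJ)/def2-SVP in the gas phase, in electronic energy, between the reactant and the product, each at its lowest located minimum.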